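Question: for the hydrogen shift that turns `CC(C)(C)[C:6](=[O:7])[CH:2](O)[OH:5]` into `CC(C)(C)C(O)C(=O)O`, what does the barrier come to when the same stationary points are evaluated at each of three levels of theory?

Answer. At the saddle point the reacting atoms H2, C2, O5, H5, O7 and C6 form a ring of six atoms, and every bond that changes lies in that ring. The labelled reaction is `CC(C)(C)[C:6](=[O:7])[CH:2](O)[OH:5]>>CC(C)(C)[CH:6]([OH:7])[C:2](O)=[O:5]`. In the reactant C2 carries H2 and two hydroxyl groups, one of them O5 with H5, and its neighbour C6 is a ketone carbon that bears the tert-butyl group. Two hydrogens change places. C2-H2 breaks and C6-H2 forms, which puts H2 on the former ketone carbon. O5-H5 breaks and O7-H5 forms, which puts H5 on the former ketone oxygen. C6-O7 drops to a single bond, and C2-O5 rises to a double bond. The product is a carboxylic acid at C2 with a hydroxyl group on C6.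

The saddle point and the minima on both sides were optimised at B3LYP-D3(BJ)/def2-SVP; each other level is a single point on those geometries. Two things are open. By how much does the barrier differ when the level is changed? And what is its value at each level?

For the energies a convention is needed: the level is B3LYP-D3(BJ)/def2-SVP in the gas phase and the energies are given in electronic energy, unless something else is named; a barrier is counted from the minimum at the reactant end of the path.

The shifts come before the values. With the basis set kept, in electronic energy in the gas phase, the change from B3LYP-D3(BJ)/def2-SVP to B3LYP/def2-SVP//B3LYP-D3(BJ)/def2-SVP moves the barrier, counted from the minimum at the reactant end of the path, by 0.0 kcal/mol, which counts as about the same. For the third level, in electronic energy in the gas phase, the change from B3LYP-D3(BJ)/def2-SVP to ωB97M-V/def2-TZVP//B3LYP-D3(BJ)/def2-SVP raises the barrier, counted from the minimum at the reactant end of the path, by 2.0 kcal/mol.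

Now the barriers themselves, in the same order of levels. The geometry's own level yields a 39.6 kcal/mol barrier in electronic energy above the minimum at the reactant end of the path at B3LYP-D3(BJ)/def2-SVP in the gas phase. The first single point comes out as a 39.6 kcal/mol barrier in electronic energy above the minimum at the reactant end of the path at B3LYP/def2-SVP//B3LYP-D3(BJ)/def2-SVP in the gas phase. The second single point has a 41.6 kcal/mol barrier in electronic energy above the minimum at the reactant end of the path at ωB97M-V/def2-TZVP//B3LYP-D3(BJ)/def2-SVP in the gas phase.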